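`O=C(C(F)(F)F)[C@@H:7]([F:5])[CH2:9][SiH3:3]`

C7 carries F5, one hydrogen and the carbonyl carbon of a ketone whose other side is a trifluoromethyl group; its neighbour C9 is a methylene that carries Si3, and Si3 has three hydrogens. The reaction as drawn: `O=C(C(F)(F)F)[C@@H:7]([F:5])[CH2:9][SiH3:3]>>O=C(C(F)(F)F)[CH:7]=[CH2:9].[F:5][SiH3:3]`. As drawn, from left to right, this step is a four-centre beta-elimination of a 2-substituted ethylsilane.

Left side first: `O=C([C@@H:7]([F:5])[CH2:9][SiH3:3])C(F)(F)F` is one open-chain molecule, with C7 as its one stereocentre, drawn with a defined configuration. The right side has two separate molecules. One is `O=C(C(F)(F)F)[CH:7]=[CH2:9]`, again a ketone with the trifluoromethyl group, now bearing a vinyl group: C7 has one hydrogen and the carbonyl carbon, and C9 is a terminal methylene with two hydrogens. The other is `[F:5][SiH3:3]`, a fluorosilane, with Si3 bearing F5 and three hydrogens. New on the product side is Si3-F5, the one bond that forms. Gone are Si3-C9 and C7-F5, the two bonds that break. C9-C7 rises to a double bond. F5 passes from C7 to Si3.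

The energies are electronic, in the gas phase; both levels are run on one set of geometries, from B3LYP-D3(BJ)/def2-SVP; reaction energies are differences between the separate, relaxed molecules of the two sides. The reaction energy of this step is -19.9 kcal/mol at M06-2X/def2-TZVP, -18.3 kcal/mol at ωB97M-V/def2-TZVP; the shift is +1.6 kcal/mol. Over 174 counted steps of this class, the median shift is +1.1 kcal/mol, with eight of ten between +0.2 kcal/mol and +1.9 kcal/mol; this step, one of those counted, lies inside that span. With a further step of this class in hand, the reaction energy at ωB97M-V/def2-TZVP is estimated as the one at M06-2X/def2-TZVP plus 1.1 kcal/mol, usually to within 0.9 kcal/mol, as far as that span reaches from the median; the margin tells how well the one level can stand in for the other in this class, not how accurate either is; a margin of more than half the median (0.9 kcal/mol on 1.1 kcal/mol) leaves the sign of the shift settled in eight cases of ten and its size open between +0.2 kcal/mol and +1.9 kcal/mol: what carries over is which way, not how far. This step by the rule: -19.9 kcal/mol plus 1.1 kcal/mol comes to -18.8 kcal/mol; the value computed at ωB97M-V/def2-TZVP is -18.3 kcal/mol, 0.5 kcal/mol away, inside the margin; the rule aside, 1.6 kcal/mol separates the value at M06-2X/def2-TZVP from the value at ωB97M-V/def2-TZVP.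

How often such an estimate holds was counted on some computed cases of the class; for further cases it may hold less often.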